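`COC(=O)c1ccc(/[CH:7]=[CH:1]/[CH2:6][O:9][CH:2]=[CH2:4])cc1>>COC(=O)c1ccc([C@@H:7]([CH2:4][CH:2]=[O:9])[CH:1]=[CH2:6])cc1`

`N#CC/[CH:7]=[CH:1]/[CH2:6][O:9][CH:2]=[CH2:4]>>N#CC[C@H:7]([CH2:4][CH:2]=[O:9])[CH:1]=[CH2:6]`

One class holds both reactions shown: taken from left to right as drawn, either one is a Claisen-type [3,3]-sigmatropic rearrangement of an allyl vinyl or allyl aryl ether, sulfide or amine.

One group is exchanged between the two structures: C7 carries a benzene ring with a methyl ester group in the 4-(methoxycarbonyl)phenyl member, and a methylene with a cyano group in the cyanomethyl member. The rest of the reacting framework is drawn identically, and one account of the bonds serves both reactions.

On each left-hand side stands an ether. O9 is bonded to C2, which is double-bonded to C4, and to C6, which is singly bonded to C1, and C1 is double-bonded to C7. On each right-hand side stands an aldehyde with a terminal alkene. C2 is the aldehyde carbon, C4 is a methylene between C2 and C7, and C7 bears C1, which ends in the methylene C6.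

The right-hand side has a new bond, C4-C7, and O9-C6 is gone. C2-O9 rises to a double bond, and so does C6-C1. C4-C2 drops to a single bond, and so does C1-C7.

On both sides of both reactions, the varied group is attached directly to C7, an atom whose bonds change. In the 4-(methoxycarbonyl)phenyl member a ring carbon is the point of attachment, and the ester group stands further off, at the para position of that ring. In the cyanomethyl member the methylene is the point of attachment, and the cyano group stands one atom further off, on that methylene.

Lower means further towards the negative; at 1.0 kcal/mol or less apart, two reaction energies are too close to call; for both members the reaction energy is taken between the reactant and the product, each at its lowest located minimum, right-hand side less left-hand side; the same structures, optimised at B3LYP-D3(BJ)/def2-SVP, are used for both kinds of energy, and the harmonic frequencies come from that level; the four reaction energies are computed at B3LYP-D3(BJ)/def2-SVP for the gas phase; in the zero-point-corrected energy each molecule's electronic energy is raised by the zero-point energy of its harmonic vibrations.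

The 4-(methoxycarbonyl)phenyl member has a reaction energy of -11.8 kcal/mol in electronic energy, the cyanomethyl member one of -17.5 kcal/mol, so that the cyanomethyl member lies 5.7 kcal/mol lower.

For the reaction energy in the zero-point-corrected energy the calculation returns -12.2 kcal/mol for the 4-(methoxycarbonyl)phenyl member and -17.7 kcal/mol for the cyanomethyl member: a difference of 5.5 kcal/mol, and the cyanomethyl member lies lower.

The difference, the cyanomethyl member's reaction energy less the 4-(methoxycarbonyl)phenyl member's, is itself a reaction energy: that of a formal exchange, the cyanomethyl member's reaction run forwards and the 4-(methoxycarbonyl)phenyl member's run backwards.

From electronic energy to the zero-point-corrected energy, -0.4 kcal/mol is the shift of the 4-(methoxycarbonyl)phenyl member's reaction energy and -0.2 kcal/mol that of the cyanomethyl member's; with its sign, the difference is -5.7 kcal/mol before and -5.5 kcal/mol after the change, 0.2 kcal/mol apart.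

For 1,477 pairs from 1,515 reactions of the class, this change of the kind of energy shifts a reaction energy by 0.4 kcal/mol and the difference within a pair by 0.2 kcal/mol, median sizes; in eight pairs out of ten the difference changes by at most 0.4 kcal/mol; 1,083 pairs can be ranked in electronic energy, and in the zero-point-corrected energy the ranking is unchanged in 1,047, reversed in none and lost, as too close, in 36; this pair was itself counted.

For a pair of the class that was not counted, take the difference as it stands in electronic energy and use that value in the zero-point-corrected energy: eight pairs out of ten stay within 0.4 kcal/mol; of the 1,083 ranked pairs the ranking survives in 1,047; single reaction energies are shifted at least twice as much, 0.4 kcal/mol against 0.2 kcal/mol in the median; what is measured is the change of the kind of energy, not the error of the harmonic treatment.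

In this pair the difference changes by 0.2 kcal/mol, within the rule's 0.4 kcal/mol; the cyanomethyl member stays the lower member, in electronic energy and in the zero-point-corrected energy.

How often such an estimate holds was counted on some computed cases of the class; for further cases it may hold less often.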